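`C[B:5](C)[C@H:9]1[CH:8]=[CH:4][CH:6]=[C:7]1c1ccc(F)cc1>>C[B:5](C)[C@@H:8]1[CH:9]=[C:7](c2ccc(F)cc2)[CH:6]=[CH:4]1`

`C[B:5](C)[C@H:9]1[CH:8]=[CH:4][CH:6]=[C:7]1C1CC1>>C[B:5](C)[C@@H:8]1[CH:9]=[C:7](C2CC2)[CH:6]=[CH:4]1`

The pair shown is made of two reactions of a single class: from left to right as drawn, a [1,5]-sigmatropic shift of a boryl group around a cyclopentadiene ring each time.

The two structures differ at one position: the group on C7, a 4-fluorophenyl ring in the 4-fluorophenyl member and a cyclopropyl ring in the cyclopropyl member. The first of these carries its fluorine at the ring position opposite C7; the second is a three-carbon ring bonded to C7 through one of its carbons. On the left-hand side of each reaction stands a cyclopentadiene whose five ring carbons run C9, C8, C4, C6, C7 and back to C9, with a dimethylboryl group attached through B5 to C9, the saturated ring carbon. On the right-hand side stands an isomer of that molecule, again a cyclopentadiene, in which C8 is the saturated ring carbon. Between the two sides, in both members, B5-C8 forms and B5-C9 breaks. C9-C7 rises to a double bond, C4-C6 rises to a double bond, C8-C4 drops to a single bond and C6-C7 drops to a single bond. The changed group therefore stands on an atom whose ring bonds change. On the left-hand side, C7 is directly bonded to C9, the carbon that carries boron there. On the right-hand side, C9 stands between C7 and C8, the carbon that carries boron there.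

Two reaction energies within 1.0 kcal/mol of each other are too close to call; otherwise the more negative one is named as the lower; neither kind of energy has structures of its own: structures and harmonic frequencies are those of B3LYP-D3(BJ)/def2-SVP; what is compared throughout is the reaction energy at B3LYP-D3(BJ)/def2-SVP in the gas phase; either member's reaction energy is a difference between the reactant and the product, each at its lowest located minimum: right-hand side less left-hand side; the conditions behind a free energy are an ideal gas at 1 atm for each molecule, and 298.15 K. In electronic energy, 2.3 kcal/mol is computed as the reaction energy of the 4-fluorophenyl member, 1.1 kcal/mol as that of the cyclopropyl member: a difference of 1.2 kcal/mol, and the cyclopropyl member lies lower. The reaction energies in free energy are 2.0 kcal/mol (the 4-fluorophenyl member) and 0.8 kcal/mol (the cyclopropyl member); the difference comes to 1.2 kcal/mol, and the lower value belongs to the cyclopropyl member. The difference, the cyclopropyl member's reaction energy less the 4-fluorophenyl member's, is itself a reaction energy: that of a formal exchange, the cyclopropyl member's reaction run forwards and the 4-fluorophenyl member's run backwards. The step from electronic energy to free energy changes the reaction energy of the 4-fluorophenyl member by -0.3 kcal/mol and that of the cyclopropyl member by -0.3 kcal/mol: the difference stays at -1.2 kcal/mol, the same to the tenth. For 65 pairs from 50 reactions of the class, the median shift of a reaction energy is 0.3 kcal/mol in size, the median change of a difference 0.3 kcal/mol; eight in ten differences change by 0.7 kcal/mol or less; 47 pairs can be ranked in electronic energy, and in free energy the ranking is unchanged in 42, reversed in none and lost, as too close, in 5; this pair was itself counted. For one more pair from the class, take the difference as it stands in electronic energy and use that value in free energy: eight pairs out of ten stay within 0.7 kcal/mol; in 42 of the 47 ranked pairs the lower member stays the same; in this class one reaction energy alone shifts no more than a difference changes: 0.3 kcal/mol against 0.3 kcal/mol in the median; agreement between the two settings is counted; the accuracy of the harmonic treatment is a separate matter. The rule holds exactly here: the difference is the same to the tenth at both settings; the ranking is the same both times: the cyclopropyl member lies lower in electronic energy and in free energy.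

How often such an estimate holds was counted on some computed cases of the class; for further cases it may hold less often.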